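`[CH:7]#[N+:3][S-:2].C[C:1](C)=[CH:9]c1ccco1>>C[C:1]1(C)[CH:7]=[N:3][S:2][C@H:9]1c1ccco1`

`FC(F)[C:7]#[N+:3][S-:2].C[C:1](C)=[CH:9]c1ccco1>>C[C:1]1(C)[C:7](C(F)F)=[N:3][S:2][C@H:9]1c1ccco1`

The pair shown is made of two reactions of a single class: from left to right as drawn, a 1,3-dipolar cycloaddition of a nitrile sulfide to an alkene each time.

The single change between the two structures lies on C7: the hydrogen member carries a hydrogen atom there, the difluoromethyl member a difluoromethyl group. On the left-hand side of each reaction stand two molecules. One is the nitrile sulfide, a chain of C7, N3 and S2 with a positive formal charge on N3 and a negative one on S2. The other, the same in both members, is the alkene, in which C1 bears two methyl groups and C9 a furan ring, attached through the ring carbon next to the oxygen. On the right-hand side stands a single uncharged molecule built on a five-membered ring of C1, C7, N3, S2 and C9. Two bonds are new there, C7-C1 and S2-C9, and no bond breaks. C7-N3 is a triple bond on the left-hand side and a double bond on the right-hand side, and C1-C9 drops to a single bond. The changed group sits directly on C7 on both sides, and C7 is an atom whose bonds change. In the difluoromethyl member the two fluorine atoms stand on the group's own carbon, next to C7.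

The structures of reactants and products were optimised once, at B3LYP-D3(BJ)/def2-SVP, and both levels use them; which member has the lower, that is the more negative, reaction energy is said only for differences above 1.0 kcal/mol; only the level changes; the reaction energies stay electronic and in the gas phase; a reaction energy is, for both members, the difference between the separate, relaxed molecules of the two sides, left-hand side subtracted from right-hand side. At B3LYP-D3(BJ)/def2-SVP the hydrogen member shows a reaction energy of -40.1 kcal/mol, the difluoromethyl member one of -48.0 kcal/mol: the difluoromethyl member is lower in reaction energy by 7.9 kcal/mol. Taken at B3LYP-D3(BJ)/def2-TZVP, the reaction energy is -37.7 kcal/mol in the hydrogen member's case and -43.3 kcal/mol in the difluoromethyl member's; the two differ by 5.6 kcal/mol, with the difluoromethyl member the lower. The difference, the difluoromethyl member's reaction energy less the hydrogen member's, is what a formal exchange would cost or give: the difluoromethyl member's reaction forwards together with the hydrogen member's backwards. Putting B3LYP-D3(BJ)/def2-TZVP in place of B3LYP-D3(BJ)/def2-SVP shifts the hydrogen member's reaction energy by +2.4 kcal/mol and the difluoromethyl member's by +4.7 kcal/mol; with its sign, the difference is -7.9 kcal/mol before and -5.6 kcal/mol after the change, 2.3 kcal/mol apart. For this class the count runs over 1,131 pairs, which draw on 621 reactions: 0.5 kcal/mol is the median size of a difference's change, 3.6 kcal/mol that of a reaction energy's shift; in eight pairs out of ten the change is 1.1 kcal/mol or less; a lower member can be named at B3LYP-D3(BJ)/def2-SVP in 879 pairs: at B3LYP-D3(BJ)/def2-TZVP the same member is lower in 820, the other in none, and the call is too close in 59; this pair is part of that count. For one more pair from the class, carry the difference at B3LYP-D3(BJ)/def2-SVP over unchanged; eight times out of ten the difference at B3LYP-D3(BJ)/def2-TZVP lies within 1.1 kcal/mol of that; of the 879 ranked pairs the ranking survives in 820; for a single reaction energy the median shift is 3.6 kcal/mol, two times the difference's 0.5 kcal/mol or more; agreement between the two settings is counted; the accuracy of either level is a separate matter. Carried over unchanged, this pair's difference would be off by 2.3 kcal/mol, outside the 1.1 kcal/mol allowed; and the difluoromethyl member keeps the lower reaction energy from B3LYP-D3(BJ)/def2-SVP to B3LYP-D3(BJ)/def2-TZVP.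

How often such an estimate holds was counted on some computed cases of the class; for further cases it may hold less often.

With the geometries unchanged, a better level, ωB97M-V/def2-TZVP, gives reaction energies of -50.1 kcal/mol for the hydrogen member and -57.8 kcal/mol for the difluoromethyl member.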